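Faced with `C(C[CH2:4][Br:7])C[N:9]1C[C@H]2[C@@H]1CN(c1cnc(Cl)cc1)CC2>>C1CC[N+:9]2([CH2:4]1)C[C@@H]1CCN(c3ccc(Cl)nc3)C[C@@H]12.[Br-:7]`, the forecaster thought first of charge. As drawn, the step is a displacement of bromide by an amine of the same chain, which closes a ring. Neutral reactants should give a separated ammonium centre and bromide, and in the gas phase nothing should stabilise those developing charges. The forecaster reasoned that this separation would weigh on the barrier. It then turned to the nucleophile. The forecaster argued that the four-membered ring around N9 would give its lone pair more s character, and that N9 should then be a somewhat poorer nucleophile than an open-chain amine. It expected quaternization at that spiro centre to cost some energy as well. Both effects should raise the barrier slightly. Other features were expected to push the opposite way or to cost only a small amount. The four-carbon chain should let C4 approach N9 with only a modest bend from collinear. The forecaster mistakenly thought that the chloropyridyl amine framework could delocalize some positive charge and so help slightly, though saturated carbons keep that group out of conjugation with N9. It also expected bromide to gain some electrostatic stabilization from the nearby ring hydrogens. From bromide's quality as a leaving group the forecaster inferred a definite figure for the barrier. At the saddle point the forecaster pictured C4-Br7 as strongly stretched, since bromide would need considerable stretching before the ionic attraction paid back. It pictured N9-C4 as an incomplete bond that should remain clearly longer than in the product.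

Behind both energies and geometries stands OrbMol v2, which is a neural network potential. For the energies, the scale is gas-phase electronic energy, from the minimum on the reactant side. The calculation puts the step at a barrier of 28.2 kcal/mol. On the height of the step, the blind guess of 22.0 kcal/mol for the barrier ended up 6.2 kcal/mol too low. The energetic balance of the step is a 3.1 kcal/mol reaction energy, between the two end minima, where the products remain together as an ion pair. The path began from a single initial conformer.

Now the saddle point itself. N9-C4 forms and C4-Br7 breaks in this step, and both bonds meet at C4. The Wiberg bond orders were taken from GFN2-xTB. The optimised saddle point carries an N9-C4 bond order of 0.37 at the saddle and a C4-Br7 bond order of 0.51. Geometry comes next for the bond that breaks, with C4-Br7 of length 1.95 Å at the reactant end and C4-Br7 measuring 2.54 Å at the saddle point. The guess of 2.50 Å for C4-Br7 turned out 0.04 Å too short. For the bond that forms, the computed structures have N9-C4 measuring 1.50 Å at the product end and N9-C4 measuring 1.97 Å at the saddle point. Concerning this distance, the forecast of 2.10 Å for N9-C4 proved 0.13 Å too long. The potential imitates ωB97M-V/def2-TZVPD. The reaction energy is uphill only because nothing solvates the ions in the gas phase: in a polar solvent such a ring closure runs downhill, to the ammonium salt.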